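`C=[C:2]([C:4]#N)[CH2:5][CH:3]=O`

The forecaster pictured a cyano group handed from C2 to C3 inside a ring of four atoms. It reasoned that such a four-centre transfer would have poor orbital overlap, so the barrier should be high.

What is there to read off the structures themselves? The reactant is `C=[C:2]([C:4]#N)[CH2:5][CH:3]=O`. The products are `C=[C:2]=[CH2:5]` and `N#[C:4][CH:3]=O`. Between these pictures C3-C4 forms, while C5-C3 breaks and C2-C4 breaks. C5-C2 rises to a double bond. The four labelled carbons C2, C4, C3 and C5 make up the ring of the transition state.

What could bring the barrier down? The forecaster argued that the cyano carbon could bond to C2 and C3 at once through its pi system. It thought that the carbonyl group at C3 would help that carbon to receive the cyano carbon. It reasoned that the terminal methylene group on C2 should ease the building of the cumulated double bond. The forecaster concluded that these effects would bring the barrier below that of a purely aliphatic shift of this kind.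

What did it make of the two bond lengths? The forecaster reasoned that the cyano carbon would be bridging and only partly bonded to C3, so the forming bond should still be long. It expected the breaking bond from C5 to C3 to be stretched to a like or slightly greater extent.

Where did it place the transition state? The forecaster judged that a sigma bond would be given up for a pi bond only, so the products should lie above the reactant. Its guess for the position was central.

Bond orders (Wiberg, IAO basis) and IAO charges are ours, at B3LYP-D3(BJ)/def2-SVP on the geometries of the RGD1 data set. The saddle point and the energies are that set's own: electronic energies at B3LYP-D3/TZVP in the gas phase, each side as the set optimised it, each molecule on its own. The set assigned the saddle point to this reaction with a trained classifier, and it reports no path followed from it at a DFT level.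

How do the distances in the ring look at the saddle point? The calculation gives C3-C4 at 1.79 Å and C5-C3 at 1.74 Å and C2-C4 at 2.17 Å at the transition state. On the two breaking bonds: C2-C4 at the transition state, 2.17 Å, is longer than C5-C3, 1.74 Å.

How strong are these contacts? The calculation gives C3-C4 with a bond order of 0.60 at the transition state and C5-C3 with a bond order of 0.66. Beside them stand C2-C4 with a bond order of 0.24 and C5-C2 with a bond order of 1.26.

How far has each bond come? On the forming bond: C3-C4 stands at 58% of its change in bond order. On the two breaking bonds: C5-C3 stands at 33% of its change in bond order, and C2-C4 stands at 78% of its change in bond order. As an average, the three forming and breaking bonds have made 56% of their change in bond order on average. The calculation also gives a synchronicity of 0.80 at the transition state.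

Where does the charge sit in the ring? The calculation puts a charge of 0.24 e on C3 at the transition state and a charge of -0.34 e on C5. On the other two ring atoms it finds a charge of 0.18 e on C2 and a charge of -0.07 e on C4.

How high is the saddle point? The calculation gives a 91.1 kcal/mol barrier above the reactant. For the two sides it gives a reaction energy of 41.9 kcal/mol. For the way back it gives a 49.2 kcal/mol reverse barrier above the separate products.

Now the verdicts, one item at a time. On the forming bond: the blind forecast of 2.05 Å for C3-C4 at the transition state came out 0.26 Å too long. On the breaking bond between C5 and C3: the forecast of 2.15 Å for C5-C3 came out 0.41 Å too long. On the position of the saddle point: the blind forecast that the transition state would be central holds: the saddle point is central. On the energy: the blind forecast of 52.0 kcal/mol for the barrier came out 39.1 kcal/mol too low.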